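The forecaster could see the structures, the bonds that change, the method and the medium; no number from the calculation reached it. The reaction as drawn is `C[C:1]([N+](=O)[O-])=[O:6].C[CH2:8][CH3:7]>>C[C:1]([N+](=O)[O-])([OH:6])[CH:8](C)[CH3:7]`. Partner A is `C[CH2:8][CH3:7]`, which bears H8, C7, C8 and H7, and partner B is `C[C:1](=[O:6])[N+](=O)[O-]`, which bears C1 and O6.

The drawing can be read like any reaction scheme. H8 moves from C8 to C7, and H7 moves from C7 to O6. The bonds C8-H8 and C7-H7 break, while C7-H8, C8-C1 and H7-O6 form. The carbon-oxygen double bond C1-O6 drops to a single bond, and the nitro group stays on C1. At the transition state the reacting atoms form a ring of six atoms, running through C1, O6, H7, C7, H8 and C8.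

The forecaster reasoned that the hydrogen shift inside propane would be the costly part. It reasoned that neither carbon had a pi system or a lone pair to support a bridged hydrogen. The forecaster thought the nitro group would make C1 a good acceptor for C8. It also thought the same group would leave O6 less basic, so that the capture of H7 would get no particular help. The forecaster concluded that the methyl groups could not make up for moving a hydrogen along a saturated carbon-carbon bond, and that this cost would dominate the barrier. The forecaster reasoned that the reaction would trade a carbon-oxygen pi bond and two carbon-hydrogen bonds for a carbon-carbon bond, an oxygen-hydrogen bond and a carbon-hydrogen bond. It judged that this trade should be close to thermoneutral or mildly exothermic. A transition state roughly midway along the path was therefore expected. The forecaster pictured C8-H8 stretched noticeably and H7-O6 still long at that point.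

Now for the height of the climb. Energies are given in electronic energy at M06-2X/def2-TZVP//B3LYP-D3(BJ)/def2-SVP in the gas phase, unless something else is named, and a barrier is counted from the separated molecules. The climb can first be split into what each partner pays to be bent into shape and what the two bent partners give back in contact. The 102.2 kcal/mol of electronic energy to distort partner A, the 18.1 kcal/mol of electronic energy to distort partner B and the electronic interaction energy of -40.5 kcal/mol between them add up to the barrier of 79.8 kcal/mol in electronic energy above the separated molecules at B3LYP-D3(BJ)/def2-SVP in the gas phase. Next come the single-point energies on the same structures. With the saddle point and the minima on both sides kept as optimised at B3LYP-D3(BJ)/def2-SVP, the barrier in electronic energy above the separated molecules in the gas phase comes to 79.8 kcal/mol at B3LYP-D3(BJ)/def2-SVP, 83.1 kcal/mol at ωB97M-V/def2-TZVP and 81.3 kcal/mol at M06-2X/def2-TZVP. The blind forecast of 95.0 kcal/mol for the barrier in electronic energy above the separated molecules at M06-2X/def2-TZVP//B3LYP-D3(BJ)/def2-SVP in the gas phase was 13.7 kcal/mol too high.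

A look at the frontier orbitals of the two partners comes next: the gap from the HOMO of partner A to the LUMO of partner B at B3LYP-D3(BJ)/def2-SVP, 5.8 eV, is smaller than the gap from the HOMO of partner B to the LUMO of partner A at B3LYP-D3(BJ)/def2-SVP, 9.6 eV.

Then the geometry of the ring. The optimised saddle point has H7-O6 measuring 1.40 Å at the transition state, with H7-O6 measuring 0.98 Å at the product end of the path. The blind forecast of 1.30 Å for H7-O6 at the transition state was 0.10 Å too short, which counts as a hit. For the breaking bond on the central carbon, the path starts with C8-H8 measuring 1.10 Å at the reactant end of the path and comes to C8-H8 measuring 1.27 Å at the transition state. The forecast of 1.40 Å for C8-H8 was 0.13 Å too long. The remaining bonds of the ring show C7-H8 measuring 1.30 Å, C8-C1 measuring 1.98 Å and C7-H7 measuring 1.22 Å.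

How far has each bond come at the top of the climb? By bond order is meant the Wiberg bond order in the IAO basis, by charge the IAO charge, at B3LYP-D3(BJ)/def2-SVP. Charge moves between the molecules as the ring closes: partner A has given up 0.39 e of charge at the transition state. For the carbon framework, C8-C1 stands at 54% of its change in bond order at the transition state, and C8-H8 stands at 54% of its change in bond order. On the hydrogen side, C7-H8 stands at 39% of its change in bond order, and H7-O6 stands at 35% of its change in bond order. C7-H7 stands at 36% of its change in bond order. The several forming and breaking bonds have made 44% of their change in bond order on average. As for the course of the reaction, along the path the bonds change in one stage. The blind forecast that the transition state would be central holds: the saddle point is central.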